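On seeing `CCC(=O)[C@H:6](C)[c:3]1[n:7][o:4][c:2](=O)[o:5]1>>CCC(=O)[C@H:6](C)[N:7]=[C:3]=[O:5].O=[C:2]=[O:4]`, the forecaster thought of a ring collapsing around a migrating carbon. As drawn, from left to right, this step is a loss of carbon dioxide from a dioxazolone to an isocyanate (the Lossen type). The reactant carries a five-membered ring of two carbons, one nitrogen and two oxygens. C2 bears an exocyclic carbonyl oxygen, and C3 bears the stereocentre C6, which holds a methyl group and a ketone carbonyl. As drawn, C6-N7 forms, and C6-C3, N7-O4 and C2-O5 break.

The forecaster reasoned that the weak N7-O4 bond should be the trigger. Its stretching was expected to leave N7 short of electrons, and that deficit should be relieved by the incoming C6. The forecaster argued that the loss of carbon dioxide would push the reaction along, and that this push should hold the barrier down. The ketone was thought to be electron-withdrawing, and it should reduce the migratory aptitude of C6 somewhat. The forecaster concluded that the barrier should sit a little above that of a plain alkyl case, though a secondary centre should still migrate reasonably well. At the saddle point the forecaster pictured C6 bridging between C3 and N7. It reasoned that N7-O4 would be clearly stretched but unbroken, and that C6-N7 would be forming at a somewhat longer distance. The forecaster concluded that breaking and forming would have come roughly equally far, so the transition state should be central.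

Now the calculation, starting from the energy of the step. What follows is free energy (low modes after Grimme, 1 atm) at ωB97M-V/def2-TZVP on geometries from B3LYP-D3(BJ)/def2-SVP in the gas phase wherever nothing else is named, with each barrier counted from the minimum at the reactant end of the path. Between the two ends of the path the calculation places a -45.3 kcal/mol reaction energy in free energy (low modes after Grimme, 1 atm) between the minima at the two ends of the path at ωB97M-V/def2-TZVP//B3LYP-D3(BJ)/def2-SVP in the gas phase. The height of the climb is the question that the reasoning above was built toward. Keeping the structures of the saddle point and of the minima on both sides as B3LYP-D3(BJ)/def2-SVP gave them, the barrier in free energy (low modes after Grimme, 1 atm) above the minimum at the reactant end of the path in the gas phase is 32.6 kcal/mol at B3LYP-D3(BJ)/def2-SVP, 32.2 kcal/mol at B3LYP-D3(BJ)/6-31G(d), 29.3 kcal/mol at B3LYP-D3(BJ)/def2-TZVP, 40.5 kcal/mol at ωB97X-D/def2-SVP and 37.0 kcal/mol at ωB97M-V/def2-TZVP. The blind forecast of 33.0 kcal/mol for the barrier in free energy (low modes after Grimme, 1 atm) above the minimum at the reactant end of the path at ωB97M-V/def2-TZVP//B3LYP-D3(BJ)/def2-SVP in the gas phase came out 4.0 kcal/mol too low.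

The geometry of the saddle point comes next. The optimised structure has a single imaginary frequency of 402i cm-1. The nitrogen-oxygen bond of the ring is the one to look at now. The computed structures have N7-O4 measuring 1.41 Å at the reactant end of the path and N7-O4 measuring 1.92 Å at the transition state. The forecast of 1.95 Å for N7-O4 came out 0.03 Å too long, which counts as a hit. Then comes the new bond to nitrogen, where the saddle point has C6-N7 measuring 2.22 Å. The forecast of 2.05 Å for C6-N7 came out 0.17 Å too short. The finished isocyanate has C6-N7 measuring 1.45 Å at the product end of the path. The two remaining drawn bonds complete the geometry. In the ring, the structures also have C2-O5 measuring 1.39 Å at the reactant end of the path and C2-O5 measuring 2.17 Å at the transition state. The link from the stereocentre to the ring appears with C6-C3 measuring 1.49 Å at the reactant end of the path and C6-C3 measuring 1.57 Å at the transition state.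

Bond orders and charges are the next measure of the saddle point. Charges are IAO charges and bond orders are Wiberg bond orders in the IAO basis, at B3LYP-D3(BJ)/def2-SVP. Of the two ring bonds on their way out, the bond order of C2-O5 at the transition state, 0.18, is smaller than that of N7-O4, 0.36. The link to the stereocentre stands apart from them: the bond order of C6-C3 at the transition state, 0.81, is larger than that of N7-O4, 0.36. The new bond to nitrogen appears with a C6-N7 bond order of 0.14 at the transition state. Within the ring, the saddle point also has a C3-O5 bond order of 1.51 and an O4-C2 bond order of 1.68. The charges on the ring oxygens include -0.30 e on O5 at the reactant end of the path and -0.48 e on O5 at the transition state. The other ring oxygen has -0.21 e on O4 at the reactant end of the path and -0.29 e on O4 at the transition state.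

The motion across the saddle point can be split among the four drawn bonds. There, N7-O4 makes up 45% of the stretching of the four forming and breaking bonds in the imaginary mode, and C2-O5 makes up 40% of the stretching of the four forming and breaking bonds in the imaginary mode. Likewise, C6-N7 makes up 13% of the stretching of the four forming and breaking bonds in the imaginary mode, and C6-C3 makes up 2% of the stretching of the four forming and breaking bonds in the imaginary mode.

The progress of each bond is the remaining question. N7-O4 has made 64% of its change in bond order at the transition state, and C2-O5 has made 81% of its change in bond order. For the bonds at the stereocentre, C6-N7 has made 13% of its change in bond order, and C6-C3 has made 19% of its change in bond order. N7-O4 is further along than C6-N7 at the transition state, and at the transition state, C6-C3 is less advanced than C2-O5. Breaking in the ring thus runs ahead of forming, against the forecaster's guess that the two would have come roughly equally far. Along the path the bonds change in one stage. The four forming and breaking bonds have made 44% of their change in bond order on average at the transition state. As to the look of the saddle point, the blind forecast that the transition state would be central holds: the saddle point is central.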